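Question: for the step `O=[C:7]=[CH:4]F.CCO[CH:8]=[CH2:1]>>CCO[C@H:8]1[C@H:4](F)[C:7](=O)[CH2:1]1`, how far along its path does the saddle point lie, how does that go with the reaction energy, and does this step stand with its class?

Answer: two bonds have to be made, C4-C8 and C7-C1, and two double bonds of the reactants have to become single bonds, C4-C7 and C1-C8. Nothing is lost from either molecule, and every atom of both reactants is found again in the one product. The step drawn here, read from left to right, is a [2+2] cycloaddition of a ketene with an alkene to a cyclobutanone.

The ketene is fluoroketene. Its oxygen is doubly bonded to C7, and C7 is doubly bonded to C4, so C7 stands between the oxygen and C4 and bears no hydrogen. C4 is the end carbon of this chain and bears one fluorine and one hydrogen. The alkene is ethyl vinyl ether. Its double bond runs between C8 and C1. C8 bears one hydrogen and the oxygen of the ethoxy group, and C1 is a methylene end with two hydrogens.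

The drawn product tells how the two molecules are joined. C4-C8 forms between the fluorine-bearing carbon and the ethoxy-bearing carbon. C7-C1 forms between the carbonyl carbon and the methylene end. C4-C7 drops to a single bond, and C1-C8 drops to a single bond. The carbon-oxygen double bond at C7 stays in place and becomes the ketone of the product, and the ethyl group of the ether stays untouched.

Going round the product, C8 is joined to C4, C4 to C7, C7 to C1 and C1 back to C8, so a ring closes. That ring has four members. In it the carbonyl carbon C7 has C4 on one side and C1 on the other. The fluorine on C4 and the ethoxy group on C8 sit on neighbouring ring carbons, and each of these two carbons keeps one hydrogen. C1 is now a methylene group between C7 and C8. C4 and C8 are drawn as stereocentres, each with a defined configuration.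

A bond's progress is the share made of its change in Wiberg bond order from end to end of the path; the energies, electronic, in the gas phase, at B3LYP-D3(BJ)/def2-SVP, count from the complex of the two partners. 6.6 kcal/mol up to the saddle point, -33.3 kcal/mol from end to end of the path. The saddle point in numbers: C4-C8 2.72 Å (bond order 0.11) and C7-C1 1.94 Å (bond order 0.44). 28%: so far, on the mean, the two forming bonds have come at the saddle point; over 53 steps of the class, computed alike, the median is 41%, and the middle eight tenths run from 26% to 49%: this step lies inside that span. Cut in two at their median reaction energy, -28.4 kcal/mol, these steps part so: the more downhill half has its saddle points at a median of 30%, the other half at 47%: in this class the bonds have come less far at the saddle points of the more downhill steps; this step is of the more downhill half. Beside two other classes computed alike, from the most downhill on, each with its median reaction energy and the median of how far the bonds have come at its saddle points: an intramolecular Diels-Alder reaction, 166 steps: -36.3 kcal/mol, 35%; this step's class, 53 steps: -28.4 kcal/mol, 41%; an azide-tetrazole ring closure, 382 steps: +0.9 kcal/mol, 36%. Over the steps of this step's class the bond in C4-C8's place is the further along at the saddle point in 0 of every 100, the one in C7-C1's place in 100; in 0 the two are level or no call can be made; in this step C7-C1 is the further along. At the more reliable ωB97M-V/def2-TZVP the median reaction energy for the azide-tetrazole ring closure would be about -5 kcal/mol in place of +0.9 kcal/mol, so over half of the steps counted for it are downhill, not uphill.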